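In `[H]/[N:2]=[CH:1]\C.C=[C:9](C)[CH:4](C)[OH:5]>>C[CH:4]=[O:5].C=[C:9](C)[CH:1](C)[NH2:2]`, C9-C1 and H5-N2 have to be made and C4-C9 and O5-H5 have to be broken: what does each molecule bring to that, and how far does the barrier depend on the calculation behind it?

Its class: steps of two public data sets, computed anew, in which bonds between the same elements form, break and change their order in the same pattern.

Let us take the molecules one at a time. On the left stands `[H]/[N:2]=[CH:1]\C`, the imine of acetaldehyde. Its carbon C1 carries a methyl group and one hydrogen and is joined to N2 by a double bond, and N2 carries one hydrogen of its own, a different atom from H5.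

Beside it stands `C=[C:9](C)[CH:4](C)[OH:5]`, an allylic alcohol. Its carbon C4 carries a methyl group, one hydrogen, the oxygen O5 and the alkene carbon C9, and O5 carries H5. C9 carries a methyl group and is joined to a methylene end by a double bond, which is drawn unchanged on both sides of the reaction.

Now follow the atoms. C4-C9 breaks, and C9 takes its methyl group and its methylene end along with it. On the imine, C9-C1 forms. O5-H5 breaks, and H5-N2 forms, so the hydrogen passes from oxygen to nitrogen. C4-O5 rises to a double bond, and C1-N2 drops to a single bond. At the saddle point the reacting atoms C1, N2, H5, O5, C4 and C9 form a ring of six atoms.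

On the right, C4 belongs to acetaldehyde, `C[CH:4]=[O:5]`, and bears its methyl group, its hydrogen and a double bond to O5. The other product is the allylic amine `C=[C:9](C)[CH:1](C)[NH2:2]`: C1 now bears C9, and N2 is an amino nitrogen with two hydrogens, one of them the former H5.

Gas phase, electronic energies, barriers from the separated molecules; the geometries come from B3LYP-D3(BJ)/def2-SVP.

This step's barrier reads 51.0 kcal/mol at M06-2X/def2-TZVP and 51.6 kcal/mol at ωB97M-V/def2-TZVP, a move by +0.6 kcal/mol.

Its class, 130 steps computed alike, has a median of +0.6 kcal/mol for that change, with eight of ten from -0.6 kcal/mol to +1.4 kcal/mol: this step lies inside that span.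

What to allow for on a next step of this class computed alike: 1.2 kcal/mol around the barrier at M06-2X/def2-TZVP with the class's median added, as in eight of ten or more of these steps.

For this step too the sum came within the allowance: 51.6 kcal/mol, 0.0 kcal/mol from its barrier at ωB97M-V/def2-TZVP; with nothing added the two barriers lie 0.6 kcal/mol apart; this step is itself among the 130 steps counted.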